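`N#C[C:6]1=[C:10](C#N)[C@:9]2(c3ccc(Cl)cc3)[CH:8]=[CH:3][C@H:1]1[CH2:2][CH2:11]2`

C9-C11 and C1-C2 are the two bonds that break in `N#C[C:6]1=[C:10](C#N)[C@:9]2(c3ccc(Cl)cc3)[CH:8]=[CH:3][C@H:1]1[CH2:2][CH2:11]2>>N#C[c:6]1[c:10](C#N)[c:9](-c2ccc(Cl)cc2)[cH:8][cH:3][cH:1]1.[CH2:2]=[CH2:11]`.

As drawn, from left to right, this step is a retro-Diels-Alder loss of an alkene from a bicyclooctadiene to an arene.

Which molecule carries these two bonds? In the reactant, three bridges of two atoms each join the bridgehead carbons C1 and C9. One bridge is C6 and C10, with a double bond between them, and each of these carbons bears a cyano group. The second is C3 and C8, also with a double bond between them, and each of these carbons bears one hydrogen. The third is the saturated pair C2 and C11.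

What sits at the ends of the breaking bonds? C9 bears a para-chlorophenyl group and has no hydrogen, while C1 bears one hydrogen. C2 and C11 are methylene carbons with two hydrogens each.

What comes off? C2 and C11 leave as one molecule, ethene, and C2-C11 rises to a double bond.

What remains of the bicyclic frame? The atoms C1, C3, C8, C9, C10 and C6 form the benzene ring of the arene product. No bond in either product joins a pair of atoms that was unbonded in the reactant.

Which ring bonds differ from their drawing in the reactant? C9-C10, C9-C8, C6-C1 and C1-C3 are single there and gain double-bond character in the arene. C10-C6 and C3-C8 are drawn double there and are ring bonds of the arene in the product.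

Reaction energies are differences between the separate, relaxed molecules of the two sides; the energies are electronic, in the gas phase; one set of geometries, optimised at B3LYP-D3(BJ)/def2-SVP, serves both levels. From B3LYP-D3(BJ)/def2-SVP to B3LYP-D3(BJ)/def2-TZVP this step's reaction energy goes from -0.7 kcal/mol to -6.8 kcal/mol: a shift of -6.1 kcal/mol. Over 149 counted steps of this class, shifts run from -6.6 kcal/mol to -5.8 kcal/mol in eight cases of ten, with a median of -6.1 kcal/mol; this step, one of those counted, lies inside that span. With a further step of this class in hand, the estimate of the reaction energy at B3LYP-D3(BJ)/def2-TZVP is the value at B3LYP-D3(BJ)/def2-SVP less 6.1 kcal/mol, allowing 0.5 kcal/mol, as far as that span reaches from the median; the margin is on the shift between the two levels alone, not on how accurate either level is. On this step -0.7 kcal/mol less 6.1 kcal/mol gives -6.8 kcal/mol, which is the value computed at B3LYP-D3(BJ)/def2-TZVP to the tenth. On the same geometries the more reliable ωB97M-V/def2-TZVP gives this step a reaction energy of +3.2 kcal/mol. Whether the step is uphill or downhill therefore depends on the level.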